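Bonds to make and break in `Brc1ccc(-[c:5]2[cH:3][cH:12][c:1]([O:11][CH2:8][CH:7]=[CH2:10])[cH:13][cH:4]2)cc1>>Brc1ccc([C:5]2=[CH:3][C@@H:12]([CH2:10][CH:7]=[CH2:8])[C:1](=[O:11])[CH:13]=[CH:4]2)cc1`: C12-C10 forms and O11-C8 breaks, and those are the only two that appear or vanish outright. Everything else is a change of bond order, so go through it atom by atom.

Left side: C1 is the ring carbon that carries O11, and O11 carries the allyl chain through C8. The chain runs C8, C7, C10, with C7-C10 as its double bond. C12 is one ring neighbour of C1 and bears a hydrogen, and C13 is the other neighbour. C5, opposite C1, carries the bromophenyl group, and C3 and C4 link C12 and C13 to C5.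

Now the chain. C7-C10 drops to a single bond and C8-C7 rises to a double bond. So the chain ends up attached through its opposite end: C10 is now the carbon on the ring, and C8, once bound to O11, is the terminal methylene.

Now the ring. O11 stays on C1, and C1-O11 rises to a double bond, which makes the ether oxygen a ketone oxygen. C12-C1 drops to a single bond and so does C12-C3. C12 then bears a hydrogen, C10, C1 and C3, and it is a stereocentre as drawn. C3-C5 rises to a double bond, and C4-C13 does too. The product is a cyclohexadienone with C1 as its carbonyl carbon, and the six carbons are still one six-membered ring. The bromophenyl group comes through as it was, and neither side has a formal charge.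

At the saddle point C12, C10, C7, C8, O11 and C1 make a ring of six atoms, a chair, and C12-C3, C3-C5 and C4-C13 lie outside that ring.

Energies are electronic, at B3LYP-D3(BJ)/def2-SVP; the barrier is counted from the minimum at the reactant end of the path; each number in a solvent rests on single points at the gas-phase geometries and is set against the gas phase; 0.5 kcal/mol or less counts as about the same. The calculation gives the step a barrier of 34.0 kcal/mol in the gas phase. In the conductor-like model acetonitrile lowers the barrier by 1.9 kcal/mol and toluene lowers it by 1.0 kcal/mol. In SMD acetonitrile lowers the barrier by 1.3 kcal/mol and toluene lowers it by 0.6 kcal/mol. Between the conductor-like model and SMD the barrier differs most for acetonitrile: by 0.6 kcal/mol, SMD's being the higher. The charges are IAO charges. The labelled atoms are the ring carbons C1, C3, C4, C5, C12 and C13, the oxygen O11 and the chain carbons C7, C8 and C10, and at them C12-C10 forms, O11-C8 breaks, C1-O11, C8-C7, C3-C5 and C4-C13 rise to double bonds, and C7-C10, C12-C1 and C12-C3 drop to single bonds. Signs aside, the labelled atoms bear 0.19 e more charge at the transition state than at the reactant end of the path. In every 100 steps computed alike whose labelled atoms bear over 0.10 e more charge, signs aside, at the transition state, acetonitrile in the conductor-like model lowers the barrier in 64, raises it in 16 and leaves it about the same in 20: this step belongs to the 64 with the lower barrier; in SMD acetonitrile lowers this step's barrier.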